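`C[S@:3](=[O:7])[S:6][CH2:2]C1CC1`

The ring in which the bonds change has five atoms, H2, C2, S6, S3 and O7, and the step as drawn is `C[S@:3](=[O:7])[S:6][CH2:2]C1CC1>>C[S:3][OH:7].C1CC1[CH:2]=[S:6]`. As drawn, from left to right, this step is a syn elimination of a thiosulfinate over five centres, giving a thiocarbonyl compound and a sulfenic acid. On the left stands one molecule, the thiosulfinate `C[S@:3](=[O:7])[S:6][CH2:2]C1CC1`. Its S3 is a stereocentre and carries a methyl group, and S6 links it to the methylene carbon C2, which carries a cyclopropyl group. On the right stand two molecules, the sulfenic acid `C[S:3][OH:7]` and the thiocarbonyl compound `[S:6]=[CH:2]C1CC1`. S3 is no stereocentre in the acid. One bond is new on the product side: H2-O7 forms, and O7 becomes the oxygen of a hydroxyl group on S3. Two bonds are gone. C2-H2 breaks, taking one of the two hydrogens off the methylene carbon, and S6-S3 breaks, parting the two sulfur atoms. C2-S6 rises to a double bond, with the cyclopropyl group and one hydrogen remaining on C2. S3-O7 drops to a single bond. The class is one in which one molecule becomes two; a single level serves throughout, B3LYP-D3(BJ)/def2-SVP in the gas phase, for geometries and harmonic frequencies too; a reaction energy here is the product side's energy less the reactant side's, taken between the separate, relaxed molecules of the two sides; 298.15 K, every species an ideal gas at 1 atm. The electronic reaction energy of this step, 14.3 kcal/mol, becomes -0.7 kcal/mol in free energy: the correction amounts to -15.0 kcal/mol. The entropy term alone comes to -13.1 kcal/mol: two molecules move and turn freely where one did, and what was vibration is now free motion; beside the entropy term stands -1.9 kcal/mol of zero-point energy and thermal enthalpy. Whatever the class, over 8,144 computed steps in which one molecule becomes two, the largest with 24 non-hydrogen atoms, the middle one of the corrections is -15.1 kcal/mol; four in five stay between -17.1 kcal/mol and -13.3 kcal/mol; a step of an unknown class can go by this: take 15.1 kcal/mol off its electronic reaction energy, give or take 2.0 kcal/mol. The margin is too narrow for some kinds of splitting, though, which take off about 18 kcal/mol. Among 83 counted steps of this class the median correction is -14.2 kcal/mol; -15.4 kcal/mol to -13.5 kcal/mol holds four in five; this step's own correction lies inside that range. To estimate the reaction energy in free energy of a further step of this class, take 14.2 kcal/mol off its electronic reaction energy and allow 1.2 kcal/mol, that range's farthest reach from its median; it is the correction's spread that the margin measures: how accurate the reaction energy is at this level is another matter. The coarser rule, worked on this step, gives -0.8 kcal/mol where the calculation has -0.7 kcal/mol: 0.1 kcal/mol apart, inside the coarser rule's margin of 2.0 kcal/mol. The class's rule on this step: 14.3 kcal/mol less 14.2 kcal/mol gives 0.1 kcal/mol, 0.8 kcal/mol from the computed -0.7 kcal/mol, inside the class's margin of 1.2 kcal/mol; of the two the rule by the count of molecules lands nearer. A basis as small as def2-SVP describes oxidised sulfur poorly. On the same geometries the more reliable ωB97M-V/def2-TZVP gives this step an electronic reaction energy of +18.7 kcal/mol. In free energy that makes +3.7 kcal/mol, which is uphill, not downhill.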